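The ring of atoms in which the bonds change has five members, and it is assembled from the two molecules on the left of `C/[N+:6]([CH2-:3])=[CH:9]/c1ccc(F)cc1.C[CH:7]=[CH2:1]>>C[N:6]1[CH2:3][C@@H:7](C)[CH2:1][C@@H:9]1c1ccc(F)cc1`. The step drawn here, read from left to right, is a 1,3-dipolar cycloaddition of an azomethine ylide to an alkene.

The ylide is `C/[N+:6]([CH2-:3])=[CH:9]/c1ccc(F)cc1`, a chain of three atoms, C3, N6 and C9, with a formal positive charge on N6 and a formal negative charge on the methylene end C3. A methyl group stands on N6, and a para-fluorophenyl group stands on C9. The alkene is propene, `C[CH:7]=[CH2:1]`, whose double bond joins the methylene end C1 to C7, the carbon that bears the methyl group. The product side holds one neutral molecule, the pyrrolidine `C[N:6]1[CH2:3][C@@H:7](C)[CH2:1][C@@H:9]1c1ccc(F)cc1`, and its ring runs N6, C3, C7, C1, C9. Two bonds form: C9-C1 is a new bond, joining the aryl-bearing end of the ylide to the methylene end of the alkene, and C3-C7 is a new bond, joining the methylene end of the ylide to the methyl-bearing alkene carbon. C9-N6 drops to a single bond, and C1-C7 drops to a single bond. C7 and C9 are stereocentres in the product as drawn. The transition state has the endo shape, with the methyl group on C7 as the reference group.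

Both reaction energies are taken between the separate, relaxed molecules of the two sides, the reactant side's energy being taken off the product side's; throughout this class two molecules become one; a single level serves throughout, B3LYP-D3(BJ)/def2-SVP in the gas phase, for geometries and harmonic frequencies too. The correction of this step is +5.4 kcal/mol: its reaction energy is -64.6 kcal/mol in electronic energy and -59.2 kcal/mol with zero-point energy. The correction is a change in zero-point energy, the energy that every vibration keeps even at absolute zero: two molecules end as one, so free motion has turned into further vibrations, and the product side holds more zero-point energy. Class aside, over 22,029 computed steps in which two molecules become one, none larger than 28 non-hydrogen atoms, +4.5 kcal/mol is the median correction, and from +3.4 kcal/mol to +5.6 kcal/mol lie four in five; a step of an unknown class can go by this: add 4.5 kcal/mol to its electronic reaction energy, give or take 1.1 kcal/mol. That margin comes from the classes counted, most of them cycloadditions, and holds less often outside them. In this class by itself 449 steps are counted: a median correction of +5.2 kcal/mol, with four in five from +4.6 kcal/mol to +6.3 kcal/mol; this step lies inside that range. The class's rule gives a further step's reaction energy with zero-point energy as its electronic reaction energy plus 5.2 kcal/mol, give or take 1.1 kcal/mol, that range's farthest reach from its median; neither margin says how accurate a reaction energy is at this level: each measures the spread of the correction. For this step the count of molecules alone leads to -60.1 kcal/mol, the calculation to -59.2 kcal/mol: a gap of 0.9 kcal/mol, inside the count's margin of 1.1 kcal/mol. Worked with the class's median, -64.6 kcal/mol plus 5.2 kcal/mol comes to -59.4 kcal/mol, 0.2 kcal/mol from the computed -59.2 kcal/mol, inside the class's margin of 1.1 kcal/mol; the nearer estimate is the class's.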